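Start with the two esters as drawn: `CCCOC(C)=O`, the propyl member, and `CC(=O)OCCC#N`, the 2-cyanoethyl member. Both are acetates, and both can fall apart into acetic acid and an alkene, as in `C[CH2:8][CH2:4][O:5][C:3](C)=[O:9]>>C[CH:8]=[CH2:4].C[C:3](=[O:5])[OH:9]`. The reacting atoms close a ring of six. H8-O9 forms, H8-C8 breaks and C4-O5 breaks. The one thing changed is the group on C8, the carbon that gives up H8. In the propyl member that carbon bears a methyl group, in the 2-cyanoethyl member a cyano group. The changed group stands directly on an atom that loses a bond, and one atom away from C4.

From the structures alone the forecaster weighed two effects against each other. It reasoned that positive character might build on C4 as the leaving oxygen departs, and that a cyano group nearby would make this harder. The forecaster thought that the cyano group should also make H8 more acidic, that the hydrogen transfer to O9 would then be easier, and that the new double bond would profit from conjugation with the cyano group. The forecaster judged that the second effect should weigh more, since the group on C8 would touch the hydrogen transfer most directly. It expected the penalty at C4 to be weakened by the extra bond in between.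

Now the energies, and a word on how they are counted: barriers are counted from the reactant at its lowest located minimum; unless something else is named they are given in electronic energy, in the gas phase, at M06-2X/def2-TZVP//B3LYP-D3(BJ)/def2-SVP. The calculation finds that the barrier in electronic energy above the reactant at its lowest located minimum at M06-2X/def2-TZVP//B3LYP-D3(BJ)/def2-SVP in the gas phase of the 2-cyanoethyl member lies 8.4 kcal/mol below that of the propyl member. On the direction, the blind forecast that the 2-cyanoethyl member would have the lower barrier holds: the barrier in electronic energy above the reactant at its lowest located minimum at M06-2X/def2-TZVP//B3LYP-D3(BJ)/def2-SVP in the gas phase for the propyl member, 55.7 kcal/mol, is higher than that for the 2-cyanoethyl member, 47.3 kcal/mol. On the size, the blind forecast of 2.0 kcal/mol for the gap by which the 2-cyanoethyl member would lie below the other, both barriers taken in electronic energy above the reactant at its lowest located minimum at M06-2X/def2-TZVP//B3LYP-D3(BJ)/def2-SVP in the gas phase, came out 6.4 kcal/mol too small.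

Next, each transition state, bond by bond; bond orders are Wiberg bond orders in the IAO basis, at B3LYP-D3(BJ)/def2-SVP. The group stands on C8. H8-C8 is the bond to ask about at the outset, and the calculation gives that the share of its change in bond order that H8-C8 has made at the transition state of the 2-cyanoethyl member, 65%, is larger than that at the transition state of the propyl member, 53%. For the bond at the other end of the chain, the share of its change in bond order that C4-O5 has made at the transition state of the 2-cyanoethyl member, 42%, is smaller than that at the transition state of the propyl member, 59%. Within the cyano case, at the transition state of the 2-cyanoethyl member, H8-C8 is further along than C4-O5. On how evenly the bonds change, the synchronicity at the transition state of the propyl member, 0.94, is larger than that at the transition state of the 2-cyanoethyl member, 0.87. On where the step ends, the reaction energy in electronic energy between the separate, relaxed molecules of the two sides at M06-2X/def2-TZVP//B3LYP-D3(BJ)/def2-SVP in the gas phase for the propyl member, 17.6 kcal/mol, and that for the 2-cyanoethyl member, 18.2 kcal/mol, are about the same. How far has the hydrogen come toward O9 in each case?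

In this pair the lower barrier in electronic energy above the reactant at its lowest located minimum at M06-2X/def2-TZVP//B3LYP-D3(BJ)/def2-SVP in the gas phase goes with the larger share of its change in bond order that H8-O9 has made at the transition state.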